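Question: from the drawn structures alone, how high is the barrier of the ring closure `[CH:7]#[N+:4][O-:3].O=C(c1ccco1)[CH:8]=[CH2:9]>>O=C(c1ccco1)[C@H:8]1[O:3][N:4]=[CH:7][CH2:9]1`, and what does its transition state look like?

On seeing the structures, the forecaster thought of a cycloaddition in which a linear three-atom unit adds across a vinyl double bond in one go. The drawn structures say this much: partner A is `[CH:7]#[N+:4][O-:3]`, which bears O3, N4 and C7, and partner B is `[CH2:9]=[CH:8]C(=O)c1ccco1`, which bears C8 and C9. C7-C9 forms and O3-C8 forms, and the product holds a ring of five atoms with the furyl ketone group on the carbon next to the ring oxygen.

The forecaster reasoned that the ketone group would make the alkene electron-poor and would polarize it toward its terminal carbon. It mistook the carbon end of the three-atom unit for the nucleophilic one, which in a nitrile oxide is the oxygen, and so reasoned that the carbon end would reach for the terminal carbon. The oxygen end was expected to go to the inner carbon. The forecaster judged the two molecules to be electronically suited to each other, and it expected a fairly low barrier for a cycloaddition. It argued that electron flow into the terminal carbon would come first, so that the carbon-carbon contact should be the shorter of the two. The forecaster thought that the ketone group would delay closure at the inner carbon by spreading out the developing charge. Both contacts were expected to be still long at the saddle point. The forecaster concluded that the saddle point would sit early on a path toward an exothermic ring formation.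

Now the calculation, beginning with geometry. The reacting atoms form a ring of five atoms at the saddle point, with the ketone carbonyl group s-cis to the reacting vinyl double bond. The optimised saddle point has a C7-C9 distance of 2.15 Å at the transition state. On this carbon-carbon contact, the forecast of 2.15 Å for C7-C9 was exactly right, which counts as a hit. The other contact comes out as an O3-C8 distance of 2.48 Å. The forecast of 2.45 Å for O3-C8 was 0.03 Å too short, which counts as a hit. At the far end these contacts have become bonds, with a C7-C9 distance of 1.50 Å at the product end of the path and an O3-C8 distance of 1.46 Å.

How far have the bonds come at the saddle point? A convention is needed here: by bond order is meant the Wiberg bond order in the IAO basis, by charge the IAO charge, at B3LYP-D3(BJ)/def2-SVP. In these terms C7-C9 has made 32% of its change in bond order at the transition state, and O3-C8 has made 18% of its change in bond order. The other three bonds of the ring show a bond order of 2.15 for C7-N4, a bond order of 1.62 for C9-C8 and a bond order of 1.46 for N4-O3. As to the course of events, the path has a single stage, and along the path C7-C9 changes before O3-C8. Over both contacts, the two forming bonds have made 25% of their change in bond order on average at the transition state. Regarding the place of the saddle point on the path, the blind forecast that the transition state would be early holds: this is an early transition state.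

The energies remain, and their convention comes before them: what follows is electronic energy at ωB97M-V/def2-TZVP on geometries from B3LYP-D3(BJ)/def2-SVP in the gas phase wherever nothing else is named, with each barrier counted from the complex of the two partners. What it costs to bring each molecule into shape can be split up: the 14.6 kcal/mol of electronic energy to distort partner A, the 3.2 kcal/mol of electronic energy to distort partner B and the electronic interaction energy of -12.1 kcal/mol between them add up to the barrier of 5.7 kcal/mol in electronic energy above the separated molecules at B3LYP-D3(BJ)/def2-SVP in the gas phase. The ring formation ends with a reaction energy of -43.1 kcal/mol in electronic energy between the minima at the two ends of the path at ωB97M-V/def2-TZVP//B3LYP-D3(BJ)/def2-SVP in the gas phase. For the climb itself the calculation finds a 14.6 kcal/mol barrier in electronic energy above the complex of the two partners at ωB97M-V/def2-TZVP//B3LYP-D3(BJ)/def2-SVP in the gas phase. Here the blind forecast of 12.0 kcal/mol for the barrier in electronic energy above the complex of the two partners at ωB97M-V/def2-TZVP//B3LYP-D3(BJ)/def2-SVP in the gas phase was 2.6 kcal/mol too low.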